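How high is the barrier to the new ring in this step? I write the step down and read it: `n1(C)ncc(Br)c1-c1c(OCCc2ccccc2)ccc(N(C(Nc2ccc(Cl)cc2)=O)C[CH:9]=[CH2:8])[c:2]1>>c1ccccc1CCOc1ccc2N(C(=O)Nc3ccc(Cl)cc3)C[C@@H:9]([CH2:8])[c:2]2c1-c1c(Br)cnn1C`. The change drawn is an attack of an aryl radical on an allyl group that closes a five-membered ring. I begin on the left. C2 is the aryl carbon that carries the unpaired electron. One neighbour of C2 bears the urea nitrogen, and the other bears the pyrazole ring. That same nitrogen holds a methylene group, and the methylene group holds C9. C8 is the terminal methylene end of the allyl group. Now the right side. C9-C2 forms. C8-C9 drops to a single bond. C8 carries the unpaired electron as drawn, outside the new ring. That settles what changes, and I move on to the geometry. How close do C9 and C2 come at the saddle point? How much does C8-C9 stretch there? I fix the reference: the reactant has C8-C9 measuring 1.32 Å in the path's first minimum. The transition state has C9-C2 measuring 2.36 Å in the transition structure, alongside C8-C9 measuring 1.34 Å at the saddle. The product has C9-C2 measuring 1.53 Å at the path's product end, alongside C8-C9 measuring 1.48 Å in the path's last minimum. The geometry is done, and I turn to the energies. For those, numbers mean gas-phase free energy (298 K, 1 atm, Grimme's treatment of low modes), counted from the minimum at the start of the path. Both geometries and energies were taken from a neural network potential named OrbMol v2. So how high is it? In the calculation, the ring closure has a 2.5 kcal/mol barrier. One question remains: where does the step finish? I write down a -33.7 kcal/mol reaction energy from start to end of the path. The barrier belongs to a single starting conformer. The potential aims to copy ωB97M-V with def2-TZVPD.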